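`C[C@:3]1([CH:9]=O)[CH:1]=[CH:2][CH:4]=[C:8]1C=O>>C[C:3]1=[C:8](C=O)[CH:4]=[CH:2][C@@H:1]1[CH:9]=O`

`C[C@@:3]1([CH:9]=O)[CH:1]=[CH:2][CH:4]=[C:8]1C1CCCC1>>C[C:3]1=[C:8](C2CCCC2)[CH:4]=[CH:2][C@H:1]1[CH:9]=O`

Taken from left to right as drawn, the one reaction is a [1,5]-sigmatropic shift of an acyl group around a cyclopentadiene ring and so is the other.

One group tells the two apart: the substituent on C8. The formyl member has a formyl group there, separate from the formyl group of C9; the cyclopentyl member has a cyclopentyl group, bound to C8 through one of its ring carbons.

Left-hand side, both members: a five-membered carbon ring with double bonds between C1 and C2 and between C4 and C8. C3 is the ring's saturated carbon and carries a methyl group and the C9 formyl group.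

Right-hand side, both members: C3 has the methyl group and a double bond to C8, and the C9 formyl group sits on C1, which also carries a hydrogen.

The bond changes are the same in both. C9-C1 forms. C9-C3 breaks. C3-C8 rises to a double bond. C2-C4 rises to a double bond. C1-C2 drops to a single bond. C4-C8 drops to a single bond.

Now the varied group's place. Its carbon C8 is itself an atom whose bonds change, and C8 is next to C3, the atom bound to C9 on the left. On the left-hand side the group sits on a carbon double-bonded to C4; on the right-hand side, on a carbon double-bonded to C3.

Reactants and products keep the structures optimised at B3LYP-D3(BJ)/def2-SVP, at whichever level their energy is computed; reaction energies are ranked with their signs, the more negative being the lower, and not ranked at 1.0 kcal/mol or less apart; either member's reaction energy is a difference between the reactant and the product, each at its lowest located minimum: right-hand side less left-hand side; neither the kind of energy nor the medium changes: each number is an electronic reaction energy in the gas phase.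

At B3LYP/def2-SVP the formyl member shows a reaction energy of 0.6 kcal/mol, the cyclopentyl member one of -1.8 kcal/mol; the two differ by 2.4 kcal/mol, with the cyclopentyl member the lower.

At B3LYP-D3(BJ)/def2-SVP the reaction energy of the formyl member is 1.7 kcal/mol and that of the cyclopentyl member 0.1 kcal/mol, so that the cyclopentyl member lies 1.6 kcal/mol lower.

Run the cyclopentyl member's reaction forwards and the formyl member's backwards, on paper: the energy of that exchange is the cyclopentyl member's reaction energy less the formyl member's.

Putting B3LYP-D3(BJ)/def2-SVP in place of B3LYP/def2-SVP shifts the formyl member's reaction energy by +1.1 kcal/mol and the cyclopentyl member's by +1.9 kcal/mol; the difference was -2.4 kcal/mol and becomes -1.6 kcal/mol: a change of 0.8 kcal/mol.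

In this class, where 155 pairs of 129 reactions are counted, signs aside, the median is 0.9 kcal/mol for a reaction energy's shift and 0.3 kcal/mol for a difference's change, and 0.8 kcal/mol bounds the change in eight pairs out of ten; 77 pairs can be ranked at B3LYP/def2-SVP, and at B3LYP-D3(BJ)/def2-SVP the ranking is unchanged in 66, reversed in none and lost, as too close, in 11; this pair was itself counted.

Given a further pair from this class, no correction is applied: the difference at B3LYP/def2-SVP is taken over at B3LYP-D3(BJ)/def2-SVP, and eight times out of ten that misses by 0.8 kcal/mol or less; in 66 of the 77 ranked pairs the lower member stays the same; single reaction energies are shifted at least twice as much, 0.9 kcal/mol against 0.3 kcal/mol in the median; agreement between the two settings is counted; the accuracy of either level is a separate matter.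

The rule, applied to this pair, misses by 0.8 kcal/mol, within the 0.8 kcal/mol allowed; at B3LYP/def2-SVP as at B3LYP-D3(BJ)/def2-SVP, the lower reaction energy belongs to the cyclopentyl member.

How often such an estimate holds was counted on some computed cases of the class; for further cases it may hold less often.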